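Two bonds have to break in `C/C(C1OCCO1)=[C:6]1\[CH2:1][C:8](=O)[O:9]1>>CC(C1OCCO1)=[C:6]=[CH2:1].O=[C:8]=[O:9]`: C1-C8 and O9-C6. No bond forms between atoms that start apart. The reactant holds a four-membered ring with an exocyclic carbon-carbon double bond, and that double bond leads to a carbon bearing a methyl group and a five-membered ring with two oxygen atoms. C6, C1, C8 and O9 make up the small ring, and its two breaks give two separate molecules. C1-C6 rises to a double bond, which gives C6 a double bond on each side. C8-O9 rises to a double bond as well. The carbonyl oxygen stays on C8, so C8 ends with two double bonds to oxygen. The step drawn here, read from left to right, is a loss of carbon dioxide from a 4-alkylidene beta-lactone to an allene.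

How high is the saddle point between these two ends? What becomes of that height when the kind of energy changes? And where does the path come to rest?

The height needs a convention: energies are given in electronic energy at ωB97M-V/def2-TZVP//B3LYP-D3(BJ)/def2-SVP in the gas phase, unless something else is named, and a barrier is counted from the reactant at its lowest located minimum. The calculation assigns this saddle point a barrier of 53.0 kcal/mol in electronic energy above the reactant at its lowest located minimum at ωB97M-V/def2-TZVP//B3LYP-D3(BJ)/def2-SVP in the gas phase. Vibrations enter next, through the zero-point energy, and the same saddle point then has a barrier of 50.4 kcal/mol in electronic energy with zero-point energy above the reactant at its lowest located minimum at ωB97M-V/def2-TZVP//B3LYP-D3(BJ)/def2-SVP in the gas phase. Going from electronic energy to electronic energy with zero-point energy at B3LYP-D3(BJ)/def2-SVP in the gas phase lowers the barrier, counted from the reactant at its lowest located minimum, by 2.6 kcal/mol. Thermal terms come next, and the enthalpy form of the step has a barrier of 50.7 kcal/mol in enthalpy above the reactant at its lowest located minimum at ωB97M-V/def2-TZVP//B3LYP-D3(BJ)/def2-SVP in the gas phase. The free energy follows, where the same saddle point carries a barrier of 50.5 kcal/mol in free energy (harmonic, 1 atm) above the reactant at its lowest located minimum at ωB97M-V/def2-TZVP//B3LYP-D3(BJ)/def2-SVP in the gas phase. Going from electronic energy to free energy (harmonic, 1 atm) at B3LYP-D3(BJ)/def2-SVP in the gas phase lowers the barrier, counted from the reactant at its lowest located minimum, by 2.5 kcal/mol. A separate treatment of the low modes gives a barrier of 50.4 kcal/mol in free energy (low modes after Grimme, 1 atm) above the reactant at its lowest located minimum at ωB97M-V/def2-TZVP//B3LYP-D3(BJ)/def2-SVP in the gas phase.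

The remaining choice concerns the reference state. The standard state of a free energy for a dissolved species is the reference concentration at which that species is taken to stand. Referred to that concentration, the harmonic treatment gives a barrier of 50.5 kcal/mol in free energy (harmonic, 1 M) above the reactant at its lowest located minimum at ωB97M-V/def2-TZVP//B3LYP-D3(BJ)/def2-SVP in the gas phase. With the low modes treated separately, the step has a barrier of 50.4 kcal/mol in free energy (low modes after Grimme, 1 M) above the reactant at its lowest located minimum at ωB97M-V/def2-TZVP//B3LYP-D3(BJ)/def2-SVP in the gas phase.

The path ends with a -5.0 kcal/mol reaction energy in electronic energy between the minima at the two ends of the path at ωB97M-V/def2-TZVP//B3LYP-D3(BJ)/def2-SVP in the gas phase. The geometry method gives a -7.0 kcal/mol reaction energy in electronic energy between the minima at the two ends of the path at B3LYP-D3(BJ)/def2-SVP in the gas phase.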